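The ring of atoms in which the bonds change is laid out in this reaction: `C/[N:6]=[N+:2](\C)[N-:4]C.C/[CH:8]=[CH:1]\C>>C[N:6]1[N:2](C)[N:4](C)[C@H:1](C)[C@@H:8]1C`.

The step drawn here, read from left to right, is a 1,3-dipolar cycloaddition of an azimine to an alkene.

What are the two molecules on the reactant side? One is `C/[N:6]=[N+:2](\C)[N-:4]C`, an open chain of three nitrogens, N6, N2 and N4. A double bond joins N6 to N2 and a single bond joins N2 to N4; the formal plus charge stands on N2 and the formal minus charge on N4. The other is `C/[CH:8]=[CH:1]\C`, a four-carbon alkene drawn cis, with its double bond between C8 and C1.

What stands on the product side? There is one molecule, `C[C@@H:1]1[C@H:8](C)[N:6](C)[N:2](C)[N:4]1C`, a saturated ring of five atoms, three nitrogens and two carbons. Its ring atoms are N6, N2, N4, C1 and C8.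

Which bonds are new? Two bonds form: N6-C8 and N4-C1.

Which double bonds are gone? N6-N2 drops to a single bond, and C8-C1 drops to a single bond. The formal charges on N2 and N4 are gone as well.

What sits at the reacting atoms? Each of the three nitrogens carries a methyl group. C8 and C1 each carry one methyl group and one hydrogen. On the product side, C8 and C1 are stereocentres, and their methyl groups are drawn on the same side of the ring.

The level is B3LYP-D3(BJ)/def2-SVP in the gas phase, for geometries and harmonic frequencies too; each reaction energy is the difference between the separate, relaxed molecules of the two sides: what the product side has, less what the reactant side has; throughout this class two molecules become one.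

In electronic energy the reaction energy is -31.0 kcal/mol, with zero-point energy -26.6 kcal/mol: this step's correction comes to +4.4 kcal/mol.

Every vibration keeps some energy even at absolute zero, its zero-point energy; two molecules end as one, so free motion has turned into further vibrations, and the product side holds more zero-point energy.

Over all 22,029 computed steps in which two molecules become one, whatever their class, none larger than 28 non-hydrogen atoms, the median of the corrections is +4.5 kcal/mol and four in five fall between +3.4 kcal/mol and +5.6 kcal/mol; for a step whose class is not counted, that gives: electronic reaction energy plus 4.5 kcal/mol, margin 1.1 kcal/mol. That margin comes from the classes counted, most of them cycloadditions, and holds less often outside them.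

+4.6 kcal/mol is the median correction of 232 counted steps of this one class; four in five of them lie from +4.2 kcal/mol to +5.1 kcal/mol; the step told here stands inside that range.

The reaction energy with zero-point energy of a further step of this class is estimated by its electronic reaction energy plus 4.6 kcal/mol, the margin being 0.5 kcal/mol (how far that range reaches from its median); such a margin covers the correction alone and says nothing of how accurate either reaction energy is.

This step by the coarser rule: -26.5 kcal/mol, against -26.6 kcal/mol from the calculation, a gap of 0.1 kcal/mol, inside that rule's margin of 1.1 kcal/mol.

By the class's median, -31.0 kcal/mol plus 4.6 kcal/mol, the estimate for this step is -26.4 kcal/mol: a gap of 0.2 kcal/mol to the computed -26.6 kcal/mol, inside the class's margin of 0.5 kcal/mol; the nearer estimate is the coarser one.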